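`[Au+:3]<-1(<-[C]2N(C=CN2C(C)C)C(C)C)<-[CH:5]#[C:4]1CN[C:2]([C@H]1CCC(N1Cc1ccc(cc1)Cl)=O)=[O:1]`

The groups next to the gold atom Au3 are a carbene ring and the alkyne C5-C4. A methylene on C4 leads through nitrogen to the amide carbon C2 with its oxygen O1, and C2 also carries a lactam ring with a chlorobenzyl group on its nitrogen. The step runs as drawn here: `[Au+:3]<-1(<-[C]2N(C=CN2C(C)C)C(C)C)<-[CH:5]#[C:4]1CN[C:2]([C@H]1CCC(N1Cc1ccc(cc1)Cl)=O)=[O:1]>>[Au:3](<-[C]1N(C(C)C)C=CN1C(C)C)/[CH:5]=[C:4]1/[O:1][C:2](=[NH+]C1)[C@@H]1N(C(=O)CC1)Cc1ccc(Cl)cc1`. In the starting complex Au3 carries a diisopropyl imidazolylidene carbene. An arrow marks a ligand atom that lends electrons to the metal, and neighbouring carbons with arrows are held side-on as one unit. What happens here is the attack of an amide oxygen on an alkyne bound to gold. As drawn, C4-O1 forms while Au3-C4 breaks. The ring that closes holds O1, C2, a nitrogen, a methylene carbon and C4, and C5 stays outside it with Au3 attached. A neural network potential named OrbMol v2 provided both energies and geometries. The whole is a singly charged cation, computed without a counterion.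

The forecaster saw the drawing, the kind of step, the method and a note on the starting form, but no number. The forecaster pictured the alkyne held side-on, with Au3 a little nearer C5 than C4, and took the strongly donating carbene to leave the fragment a moderate electrophile. Its isopropyl groups were judged to have little steric effect, because O1 approaches from the side opposite the metal. Closure of O1 onto C4 by an exo path gives a five-membered ring, and the short tether was thought to need only modest bending of the alkyne and rotation of the amide into a cisoid arrangement, with these distortions and the slippage of Au3 towards C5 counted as the main costs. The electron-poor carbon next to the lactam nitrogen was taken to make O1 slightly less donating, which added a little to a modest barrier. The forecaster then weighed a strong gold-carbon sigma bond and a new carbon-oxygen bond against the lost side-on hold and carbon-carbon pi bond, and looked for clear exothermicity, limited by ring strain and lost amide resonance, with the charge simply moving within the cation. From that driving force the forecaster reasoned that the saddle point lay fairly early, with slippage running ahead of bond formation.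

The calculation follows the closure atom by atom. C4-O1 moves from 2.07 Å in the transition state to 1.48 Å in the product form. On C4-O1 at the saddle the forecaster gave 2.05 Å, which is 0.02 Å too short. Au3-C4 comes to 2.70 Å at the transition state, against 2.28 Å in the reactant form and 2.96 Å in the product form. The forecast of 2.65 Å for Au3-C4 in the transition state was 0.05 Å too short. Au3-C5 runs from 2.21 Å in the reactant form to 2.10 Å in the transition state and to 2.05 Å in the product form. The angle Au3-C5-C4 is 77° in the reactant form, 105° at the saddle point and 123° in the product form. OrbMol v2 approximates ωB97M-V/def2-TZVPD, and a small network trained at this level on similar steps corrected its electronic energies. In the reactant form C5-C4 is 1.22 Å, at the transition state 1.25 Å, in the product form 1.31 Å. Barriers are counted from the starting minimum, in gas-phase electronic energy. The computation yields a climb of 6.7 kcal/mol to the saddle point. The barrier belongs to one initial conformer. For the barrier the guess stood at 11.0 kcal/mol, 4.3 kcal/mol too high. The end lies 5.6 kcal/mol below the start. The guess for the end minus the start, -13.0 kcal/mol, proved 7.4 kcal/mol too low. The same saddle point also sets an activation barrier of 12.3 kcal/mol for the way back. The earlier and later steps of the cycle were left out.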